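`CC(C)(C)Oc1cn[c:4]([O:1]/[CH:3]=[N:6]/C)nc1`

Look at the reactant as drawn with me. C4 is a carbon of a six-membered ring, and it stands between the two ring nitrogens. It carries O1. O1 is joined to C3, which bears one hydrogen and a double bond to N6, and N6 carries a methyl group. Across the ring from C4 stands a tert-butoxy group.

Here is the reaction: `CC(C)(C)Oc1cn[c:4]([O:1]/[CH:3]=[N:6]/C)nc1>>CC(C)(C)Oc1cn[c:4]([N:6](C)[CH:3]=[O:1])nc1`.

As drawn, from left to right, this step is a Chapman rearrangement.

What must change? C4-N6 forms and C4-O1 breaks, so the ring passes from oxygen to nitrogen. O1-C3 rises to a double bond, and C3-N6 drops to a single bond. The saddle point and the minima on both sides were optimised at B3LYP-D3(BJ)/def2-SVP, and every other level here is a single point on those geometries. How high is this barrier, then, and how far does the number differ from level to level? And what of the reaction energy? We work from the setting, unless another is named: electronic energy, B3LYP-D3(BJ)/def2-SVP, the gas phase, with a barrier measured from the reactant at its lowest located minimum.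

Shifts first, and the barriers themselves afterwards. What do you see at the first single point? Set against B3LYP-D3(BJ)/def2-SVP, B3LYP/6-31G(d)//B3LYP-D3(BJ)/def2-SVP moves the barrier, counted from the reactant at its lowest located minimum, by 0.9 kcal/mol: the two values count as about the same; both barriers are in electronic energy in the gas phase. The second single point has a name that begins like that of the geometry's own level. Set against B3LYP-D3(BJ)/def2-SVP, B3LYP-D3(BJ)/def2-TZVP//B3LYP-D3(BJ)/def2-SVP moves the barrier, counted from the reactant at its lowest located minimum, by 0.7 kcal/mol: the two values count as about the same; both barriers are in electronic energy in the gas phase. Now take a new method name. Set against B3LYP-D3(BJ)/def2-SVP, M06-2X/6-311+G(d,p)//B3LYP-D3(BJ)/def2-SVP raises the barrier, counted from the reactant at its lowest located minimum, by 3.6 kcal/mol; both barriers are in electronic energy in the gas phase. One method name remains, with two basis sets. Set against B3LYP-D3(BJ)/def2-SVP, ωB97X-D/6-311+G(d,p)//B3LYP-D3(BJ)/def2-SVP moves the barrier, counted from the reactant at its lowest located minimum, by 1.0 kcal/mol: the two values count as about the same; both barriers are in electronic energy in the gas phase. The second of these carries the basis set of the geometry's own level. Set against B3LYP-D3(BJ)/def2-SVP, ωB97X-D/def2-SVP//B3LYP-D3(BJ)/def2-SVP moves the barrier, counted from the reactant at its lowest located minimum, by 0.6 kcal/mol: the two values count as about the same; both barriers are in electronic energy in the gas phase.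

Now for the barriers, in the same order. Level after level on the same structures (the saddle point and the minima on both sides, from B3LYP-D3(BJ)/def2-SVP), the barrier in electronic energy above the reactant at its lowest located minimum in the gas phase reads 36.3 kcal/mol at B3LYP-D3(BJ)/def2-SVP, 37.2 kcal/mol at B3LYP/6-31G(d), 37.0 kcal/mol at B3LYP-D3(BJ)/def2-TZVP, 39.9 kcal/mol at M06-2X/6-311+G(d,p), 37.3 kcal/mol at ωB97X-D/6-311+G(d,p) and 36.9 kcal/mol at ωB97X-D/def2-SVP.

What about the product side? The geometry's own level gives a -26.2 kcal/mol reaction energy in electronic energy between the reactant and the product, each at its lowest located minimum at B3LYP-D3(BJ)/def2-SVP in the gas phase. The first single point shows a -23.0 kcal/mol reaction energy in electronic energy between the reactant and the product, each at its lowest located minimum at B3LYP/6-31G(d)//B3LYP-D3(BJ)/def2-SVP in the gas phase. Then comes a -23.1 kcal/mol reaction energy in electronic energy between the reactant and the product, each at its lowest located minimum at B3LYP-D3(BJ)/def2-TZVP//B3LYP-D3(BJ)/def2-SVP in the gas phase. The new method name brings a -21.9 kcal/mol reaction energy in electronic energy between the reactant and the product, each at its lowest located minimum at M06-2X/6-311+G(d,p)//B3LYP-D3(BJ)/def2-SVP in the gas phase. For the remaining name you read a -24.1 kcal/mol reaction energy in electronic energy between the reactant and the product, each at its lowest located minimum at ωB97X-D/6-311+G(d,p)//B3LYP-D3(BJ)/def2-SVP in the gas phase, and then a -26.4 kcal/mol reaction energy in electronic energy between the reactant and the product, each at its lowest located minimum at ωB97X-D/def2-SVP//B3LYP-D3(BJ)/def2-SVP in the gas phase.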